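`CC(C)/[CH:2]=[S+:6]/[O-:4].FC(F)(F)C(F)(F)[CH:7]=[CH2:5]>>CC(C)[C@H:2]1[S:6][O:4][C@@H:7](C(F)(F)C(F)(F)F)[CH2:5]1`

`CC(C)/[CH:2]=[S+:6]/[O-:4].C[CH:7]=[CH2:5]>>CC(C)[C@H:2]1[S:6][O:4][C@@H:7](C)[CH2:5]1`

The pair shown is made of two reactions of a single class: from left to right as drawn, a 1,3-dipolar cycloaddition of a sulfine (a thiocarbonyl oxide) to an alkene each time.

One group separates the two structures: on C7 of the alkene, the pentafluoroethyl member carries a pentafluoroethyl group and the methyl member a methyl group. The left-hand side of each reaction holds two separate molecules. One is the sulfine, shared by both members: C2, which bears an isopropyl group and a hydrogen, is joined by a double bond to the positively charged S6, and S6 is joined to the negatively charged O4. The other is the alkene, with its double bond between the terminal methylene carbon C5 and C7. The right-hand side of each reaction holds one neutral molecule, a ring of five atoms in the order C2, S6, O4, C7, C5. In both members the same two new bonds stand there: C2-C5 forms between the carbon of the sulfine and the methylene end of the alkene, and O4-C7 forms between the oxygen of the sulfine and the substituted alkene carbon. C2-S6 drops to a single bond, and C5-C7 drops to a single bond. The formal charges on S6 and O4 are gone. The changed group sits directly on C7, an atom whose bonds change, on each side of the reaction: on the left at one end of the double bond, on the right on the ring carbon bonded to O4 and C5.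

Either member's reaction energy is a difference between the separate, relaxed molecules of the two sides: right-hand side less left-hand side; a difference of 1.0 kcal/mol or less is too close to call; above that, the lower reaction energy is the more negative or less positive one; the four reaction energies are electronic energies, computed at B3LYP-D3(BJ)/def2-SVP; in the solvent model no structure is relaxed again: reactants and products stand as optimised in the gas phase. The pentafluoroethyl member's reaction energy in the gas phase amounts to -45.6 kcal/mol, the methyl member's to -46.8 kcal/mol; the two differ by 1.2 kcal/mol, with the methyl member the lower. Taken in a conductor-like polarizable continuum model of toluene, the reaction energy is -43.7 kcal/mol in the pentafluoroethyl member's case and -45.1 kcal/mol in the methyl member's; the methyl member's reaction energy is the lower of the two, by 1.4 kcal/mol. On paper, the methyl member's reaction forwards and the pentafluoroethyl member's backwards add up to an exchange, whose energy is the methyl member's reaction energy less the pentafluoroethyl member's. The step from the gas phase to the conductor-like model of toluene changes the reaction energy of the pentafluoroethyl member by +1.9 kcal/mol and that of the methyl member by +1.7 kcal/mol; the difference was -1.2 kcal/mol and becomes -1.4 kcal/mol: a change of 0.2 kcal/mol. For this class the count runs over 480 pairs, which draw on 376 reactions: a pair's difference changes by a median of 0.3 kcal/mol, against 1.8 kcal/mol for a reaction energy alone, both as sizes; in eight pairs out of ten the change is 0.5 kcal/mol or less; a lower member can be named in the gas phase in 374 pairs: in the conductor-like model of toluene the same member is lower in 364, the other in none, and the call is too close in 10; that count includes this pair. Looking ahead to the next pair of this class, the difference in the conductor-like model of toluene can be put equal to the one in the gas phase, a rule that is off by 0.5 kcal/mol or less eight times out of ten; the lower member stays the lower in 364 of 374 pairs that can be ranked; one reaction energy alone shifts by 1.8 kcal/mol in the median, at least double the 0.3 kcal/mol of a difference; what is measured is the change of medium, not the error of the continuum model. In this pair the difference changes by 0.2 kcal/mol, within the rule's 0.5 kcal/mol; the methyl member stays the lower member, in the gas phase and in the conductor-like model of toluene.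

How often such an estimate holds was counted on some computed cases of the class; for further cases it may hold less often.

The def2-SVP basis is too small for the bonds of oxidised sulfur. On the same geometries the more reliable ωB97M-V/def2-TZVP gives gas-phase reaction energies of -35.9 kcal/mol for the pentafluoroethyl member and -38.3 kcal/mol for the methyl member.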